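`C[C:1]1=[CH:3]C[CH:6]=[CH:9]1.N#C[CH:4]=[CH2:7]`

On the drawing, the only thing that differs is the group on C1. The methyl member starts from `CC1=CCC=C1`, the cyano member from `N#CC1=CCC=C1`, and both meet the same partner, `C=CC#N`. With its labels, the methyl member runs `C[C:1]1=[CH:3]C[CH:6]=[CH:9]1.N#C[CH:4]=[CH2:7]>>C[C:1]1=[CH:9][C@H:6]2C[C@@H:3]1[C@@H:4](C#N)[CH2:7]2`. C1 is an inner carbon of the diene and stands next to C3, a diene end. C6 is the other end. On the partner, C4 carries a cyano group and C7 is the methylene end. C3-C4 forms and C6-C7 forms, both in the same step. C1-C9 rises to a double bond. C3-C1 drops to a single bond, C9-C6 drops to a single bond and C4-C7 drops to a single bond. The reacting atoms make a ring of six atoms, and the path is endo.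

The forecaster reasoned that the methyl group would be a mild donor and would raise the diene's occupied frontier level. It reasoned that this frontier level would then lie closer to the empty orbital of the partner. The forecaster expected a cyano group on C1 to pull electron density out of the diene and widen that gap. Two electron-poor partners would be a mismatch, and that pairing should react more slowly. The forecaster concluded that the methyl diene would have the lower barrier. It also guessed a size for the gap.

Unless something else is named, an energy here is an electronic energy at ωB97M-V/def2-TZVP on geometries from B3LYP-D3(BJ)/def2-SVP in the gas phase, and a barrier is counted from the separated molecules. On the ranking of the two members: the blind forecast that the methyl member would have the lower barrier holds: the barrier in electronic energy above the separated molecules at ωB97M-V/def2-TZVP//B3LYP-D3(BJ)/def2-SVP in the gas phase for the cyano member, 16.8 kcal/mol, is higher than that for the methyl member, 13.5 kcal/mol. The blind forecast of 3.0 kcal/mol for the gap by which the methyl member would lie below the other, both barriers taken in electronic energy above the separated molecules at ωB97M-V/def2-TZVP//B3LYP-D3(BJ)/def2-SVP in the gas phase, came out 0.3 kcal/mol too small, which counts as a hit. With the cyano group in place of the methyl group on C1, the barrier in electronic energy above the separated molecules at ωB97M-V/def2-TZVP//B3LYP-D3(BJ)/def2-SVP in the gas phase of the cyano member lies 3.3 kcal/mol above that of the methyl member.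

Now to the transition state of each member. By bond order is meant the Wiberg bond order in the IAO basis, by charge the IAO charge, at B3LYP-D3(BJ)/def2-SVP. The atom to ask about is C3, the diene end beside the changed group. The methyl member has C3 with a charge of -0.11 e at the transition state of the methyl member, and the cyano member has C3 with a charge of -0.09 e at the transition state of the cyano member. Turning to the two forming bonds and the other reacting carbons, the two members are about the same in the share of its change in bond order that C3-C4 has made, the share of its change in bond order that C6-C7 has made, the charge on C6, the charge on C4 and the charge on C7, all at the transition state. As for the place on the path, the transition state is early in both members.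

At the end of the step, the reaction energy in electronic energy between the separate, relaxed molecules of the two sides at ωB97M-V/def2-TZVP//B3LYP-D3(BJ)/def2-SVP in the gas phase for the cyano member, -30.4 kcal/mol, is higher than that for the methyl member, -33.1 kcal/mol. Last comes the pair of barriers from the geometry calculation: the barrier in electronic energy above the separated molecules at B3LYP-D3(BJ)/def2-SVP in the gas phase for the cyano member, 11.3 kcal/mol, is higher than that for the methyl member, 7.7 kcal/mol.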